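I start with what is drawn. The azide is `Clc1ccc([N:4]=[N+:7]=[N-:5])cc1`, the same in both members. N4 carries the chlorophenyl ring, N7 is the central nitrogen and N5 is the terminal one. One alkyne is `FC(F)(F)OC[C:1]#[CH:8]`. The other is `FC(F)C[C:1]#[CH:8]`. In each, C8 carries a hydrogen and C1 carries a methylene. I write the first reaction out: `Clc1ccc([N:4]=[N+:7]=[N-:5])cc1.FC(F)(F)OC[C:1]#[CH:8]>>FC(F)(F)OC[c:1]1[n:5][n:7][n:4](-c2ccc(Cl)cc2)[cH:8]1`. The second runs the same way: `Clc1ccc([N:4]=[N+:7]=[N-:5])cc1.FC(F)C[C:1]#[CH:8]>>FC(F)C[c:1]1[n:5][n:7][n:4](-c2ccc(Cl)cc2)[cH:8]1`. Two bonds form, N4-C8 and N5-C1.

Now the change. It sits on that methylene: a trifluoromethoxy group in one member, a difluoromethyl group in the other. The methylene stands between the changed group and C1. So the change is one atom removed from an atom that gains a bond.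

The forecaster reasoned that both groups would act by induction through the saturated methylene. It judged the trifluoromethoxy group to be the stronger inductive acceptor. It reasoned that C1 should be slightly more electron-poor in that member. It also thought, mistakenly, that the lone pairs of the ether oxygen might donate back against this pull, when in fact the saturated methylene keeps them out of conjugation with the alkyne. The forecaster expected the methylene to attenuate all these effects. The forecaster expected the two barriers to lie very close together, with the trifluoromethoxy member marginally lower.

Unless the sentence names something else, read every energy as electronic energy at ωB97M-V/def2-TZVP on geometries from B3LYP-D3(BJ)/def2-SVP in the gas phase and every barrier as measured from the separated molecules. The blind forecast that the two barriers would come out about the same does not hold: the barrier in electronic energy above the separated molecules at ωB97M-V/def2-TZVP//B3LYP-D3(BJ)/def2-SVP in the gas phase for the difluoromethyl member, 19.9 kcal/mol, is higher than that for the trifluoromethoxy member, 18.0 kcal/mol. As for the size of the gap, the blind forecast of 0.4 kcal/mol for the gap between the two barriers in electronic energy above the separated molecules at ωB97M-V/def2-TZVP//B3LYP-D3(BJ)/def2-SVP in the gas phase came out 1.5 kcal/mol too small. I write the result down plainly: the barrier in electronic energy above the separated molecules at ωB97M-V/def2-TZVP//B3LYP-D3(BJ)/def2-SVP in the gas phase of the difluoromethyl member lies 1.9 kcal/mol above that of the trifluoromethoxy member.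

Now I go to the transition states. The bond orders are of Wiberg's kind, in the IAO basis, at B3LYP-D3(BJ)/def2-SVP. The methylene stands on C1. The bond to ask about now is N5-C1, then N4-C8. At the transition state of the trifluoromethoxy member, N4-C8 and N5-C1 are about equally far along. At the transition state of the difluoromethyl member, N5-C1 and N4-C8 are about equally far along. Setting the two members side by side, the two members are about the same in the mean share of their change in bond order that the two forming bonds have made, the share of its change in bond order that N4-C8 has made, the share of its change in bond order that N5-C1 has made and the synchronicity, all at the transition state. The transition state is early in both members.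

I follow each path down to its product, `FC(F)(F)OCc1cn(-c2ccc(Cl)cc2)nn1` in one member and `FC(F)Cc1cn(-c2ccc(Cl)cc2)nn1` in the other. The reaction energy in electronic energy between the separate, relaxed molecules of the two sides at ωB97M-V/def2-TZVP//B3LYP-D3(BJ)/def2-SVP in the gas phase for the difluoromethyl member, -73.3 kcal/mol, is higher than that for the trifluoromethoxy member, -74.5 kcal/mol.

One look remains, at the barriers on the geometry's own footing. The barrier in electronic energy above the separated molecules at B3LYP-D3(BJ)/def2-SVP in the gas phase for the trifluoromethoxy member, 12.2 kcal/mol, is lower than that for the difluoromethyl member, 13.7 kcal/mol.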